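The question: for the reaction `c1ccc([N+:9](=[CH2:5])[O-:3])cc1.FC(F)(F)[CH:1]=[CH2:4]>>FC(F)(F)[C@@H:1]1[CH2:5][N:9](c2ccccc2)[O:3][CH2:4]1`, how high is the barrier, how long are the two new bonds at the transition state, and what does that transition state look like?

At first sight of the structures the forecaster reasoned that the trifluoromethyl group on C1 would pull electrons out of the double bond by induction and would lower its empty orbital. As drawn, from left to right, this step is a 1,3-dipolar cycloaddition of a nitrone to an alkene. Partner A is `[CH2:5]=[N+:9]([O-:3])c1ccccc1`, which bears O3, C5 and N9, and partner B is `[CH2:4]=[CH:1]C(F)(F)F`, which bears C1 and C4.

In partner A, C5 is a methylene end doubly bonded to N9. N9 carries the phenyl group, O3 and a formal positive charge, and O3 carries the formal negative charge. In partner B, C1 bears the trifluoromethyl group and is doubly bonded to the methylene end C4. Two bonds form, C5-C1 and O3-C4, and they close a ring of five atoms. C5-N9 drops to a single bond, and C1-C4 drops to a single bond.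

The forecaster reasoned that the empty orbital of partner B would then suit the filled orbital of partner A. It judged that the trifluoromethyl group would help the addition less than a carbonyl group would, and it inferred its figure for the barrier from that comparison. The forecaster mistook C5 for the nucleophilic end of partner A, which in a nitrone is the oxygen, and reasoned that C1 would be the electron-poor end of partner B, though that end is probably C4 instead. It expected C5-C1 to be the more advanced of the two new bonds, and it expected O3-C4 to be the longer one. The forecaster concluded that the transition state would be central.

The answer starts with the climb from the two molecules to the transition state. For the energies that come now, here the level is M06-2X/def2-TZVP//B3LYP-D3(BJ)/def2-SVP in the gas phase, energies are told in electronic energy and a barrier is measured from the separated molecules, save where something else is named. The calculation gives a barrier of 6.4 kcal/mol at M06-2X/def2-TZVP//B3LYP-D3(BJ)/def2-SVP in the gas phase, in electronic energy, above the separated molecules. The blind forecast of 14.5 kcal/mol for the barrier in electronic energy above the separated molecules at M06-2X/def2-TZVP//B3LYP-D3(BJ)/def2-SVP in the gas phase came out 8.1 kcal/mol too high. Across the whole step comes a reaction energy of -39.9 kcal/mol at M06-2X/def2-TZVP//B3LYP-D3(BJ)/def2-SVP in the gas phase, in electronic energy, between the separate, relaxed molecules of the two sides.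

The frontier orbitals of the two molecules can be paired in two ways, and the gap from the HOMO of partner A to the LUMO of partner B at B3LYP-D3(BJ)/def2-SVP, 5.3 eV, is smaller than the gap from the HOMO of partner B to the LUMO of partner A at B3LYP-D3(BJ)/def2-SVP, 6.8 eV. Reshaping costs energy on both sides, and the electronic distortion energy of partner A at B3LYP-D3(BJ)/def2-SVP in the gas phase, 9.8 kcal/mol, is larger than that of partner B, 8.0 kcal/mol. Contact between the reshaped molecules brings an electronic interaction energy of -18.3 kcal/mol between the two distorted partners at the transition state at B3LYP-D3(BJ)/def2-SVP in the gas phase. As for the course of the change, along the path the bonds change in one stage.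

The lengths come next. The transition state treated here is the endo one, with the reacting atoms in a ring of five. Its optimised structure has a C5-C1 distance of 2.23 Å at the transition state. The forecast of 2.18 Å for C5-C1 came out 0.05 Å too short, which counts as a hit. The carbon-oxygen bond in the making shows an O3-C4 distance of 2.10 Å. The forecast of 2.32 Å for O3-C4 came out 0.22 Å too long. The finished ring has a C5-C1 distance of 1.55 Å at the product end of the path and an O3-C4 distance of 1.43 Å.

What remains is the look of the transition state. By bond order is meant the Wiberg bond order in the IAO basis, by charge the IAO charge, at B3LYP-D3(BJ)/def2-SVP. The new bonds reach a bond order of 0.35 for C5-C1 at the transition state and a bond order of 0.35 for O3-C4. The bonds of the two starting molecules stand at a bond order of 1.37 for C5-N9, a bond order of 1.53 for C1-C4 and a bond order of 1.22 for N9-O3. In terms of progress, on average the two forming bonds stand at 35% of their change in bond order, and at the transition state, O3-C4 and C5-C1 are about equally far along. The blind forecast that the transition state would be central does not hold: the transition state is early.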